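What happens at the reacting atoms in `C[C:6](=O)[N:2](C)/[C:4](C)=[N:9]/c1cccc(C#N)c1>>C[C:6](=O)[N:9](c1cccc(C#N)c1)/[C:4](C)=[N:2]/C`?

Start with the groups on those atoms in the reactant. C6 is the carbonyl carbon of an acetyl group: it carries a methyl group and a doubly bonded oxygen, and its remaining bond goes to N2. N2 carries a methyl group of its own and a single bond to C4. C4 carries a third methyl group and a double bond to N9. N9 carries a phenyl ring, and that ring has a cyano group in the meta position relative to N9.

The step drawn here, read from left to right, is a 1,3-shift of an acyl group between the two nitrogens of an amidine.

Four atoms take part in the change: C6, N2, C4 and N9. At C6, C6-N2 breaks and C6-N9 forms, so C6 passes from N2 to N9 with its methyl group and its oxygen. Between the nitrogens and C4, N2-C4 rises to a double bond and C4-N9 drops to a single bond. Reactant and product are isomers, since no atom enters or leaves. Each is an amidine with an acetyl group on one nitrogen. In the reactant that nitrogen is the one with the methyl group; in the product it is the one with the phenyl ring. The product has three single bonds at N9, to C6, to C4 and to the ring, and N2 there has two partners, its methyl group and C4.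

The zero of every barrier is the reactant at its lowest located minimum; a solvent model enters by single points alone, on the geometries optimised in the gas phase; the level is B3LYP-D3(BJ)/def2-SVP throughout, and the kind of energy is electronic. For this step a barrier of 30.3 kcal/mol in the gas phase stands beside one of 27.5 kcal/mol in a conductor-like polarizable continuum model of acetonitrile; that makes a shift of -2.8 kcal/mol. In the class as counted, 86 steps, this change of medium moves the barrier by -2.1 kcal/mol in the median; -3.8 kcal/mol to -0.8 kcal/mol covers eight of ten steps; this step is one of the counted; it lies within that span. Where a further step of this class comes in, the barrier in the gas phase less 2.1 kcal/mol serves as the estimate of the one in the conductor-like model of acetonitrile; that estimate has a margin of 1.7 kcal/mol (so far does the span reach from its median); such a margin leaves the continuum model's own error aside; more than half of the median shift is margin here (1.7 kcal/mol of 2.1 kcal/mol): the direction carries to a further step, the size much less so. Taking this step as the case, 30.3 kcal/mol less 2.1 kcal/mol is 28.2 kcal/mol, while the conductor-like model of acetonitrile gives 27.5 kcal/mol, so that 0.7 kcal/mol lies between the two, inside the margin; without the 2.1 kcal/mol of the rule the gap is 2.8 kcal/mol.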